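In `C[C:1](C)([CH2:8]O)[CH:6](O)[CH:4]=O` an aldehyde group stands at C4, and its carbon is bonded to C6, which carries a hydroxyl group and one hydrogen. C6 is bonded in turn to the quaternary carbon C1, which bears two methyl groups and the hydroxymethyl carbon C8. The step as drawn is `C[C:1](C)([CH2:8]O)[CH:6](O)[CH:4]=O>>C[C:1](C)=[CH:6]O.O=[CH:4][CH2:8]O`.

In this step, as in every member of its class, a carbon-carbon bond forms, two carbon-carbon bonds break and a carbon-carbon single bond becomes a double bond; the members are steps that start from one molecule, all from two public data sets and recomputed here. Of a structure only the changing bonds, and which of them have an atom in common, decide on membership; 10 non-hydrogen atoms is the largest member's size.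

The four reacting atoms are all carbons: C1, C6, C4 and C8. C8 carries a hydroxyl group and two hydrogens, and C4 carries the aldehyde oxygen and one hydrogen. At the saddle point these reacting atoms form a ring of four atoms. The new bond C8-C4 forms between the hydroxymethyl carbon and the aldehyde carbon. C1-C8 breaks at the quaternary carbon, and C6-C4 breaks at the hydroxyl-bearing carbon. C1-C6, a single bond in the reactant, rises to a double bond. Two molecules result from the one. The first, `C[C:1](C)=[CH:6]O`, is an enol: C1 now bears its two methyl groups and the double bond, and C6 bears the hydroxyl group and one hydrogen. The second, `O=[CH:4][CH2:8]O`, is glycolaldehyde, in which C4 now bears the hydroxymethyl carbon C8 in place of C6.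

Measured from the minimum at the reactant end of the path, the two barriers share one level, B3LYP-D3(BJ)/def2-SVP in the gas phase, which also gave geometries and harmonic frequencies; in this class one molecule passes through the saddle point. The zero-point energy is the vibrational energy left at absolute zero; the saddle point's share less the starting point's is added to the electronic barrier. This step has an electronic barrier of 69.0 kcal/mol; with zero-point energy it stands at 66.2 kcal/mol: a correction of -2.8 kcal/mol. 406 of this class's steps give a median correction of -2.8 kcal/mol; their middle four fifths span -3.8 kcal/mol to -2.0 kcal/mol; the step told here lies inside that range. For a further step of the class: its electronic barrier less 2.8 kcal/mol, margin 1.0 kcal/mol: enough in at least four of five counted steps. On this step the rule predicts 66.2 kcal/mol, the calculation finds 66.2 kcal/mol, 0.0 kcal/mol away, inside the margin.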